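`CO[c:6]1[cH:3][cH:9]o[cH:8]1.C[CH:7]=[O:1]`

What does exchanging the methyl group on C7 for a trifluoromethyl group do to the addition of an aldehyde across the furan `CO[c:6]1[cH:3][cH:9]o[cH:8]1`?

As drawn, this furan carries a methoxy group on C6, and C8 and C9 are the two ring carbons joined to the ring oxygen. The partner is either `C[CH:7]=[O:1]` or `[O:1]=[CH:7]C(F)(F)F`, and each brings the carbonyl C7-O1. Two bonds form, C8-C7 and C9-O1, so C7 and O1 come to bridge the ring, as in the product `CO[C:6]1=[CH:3][C@@H:9]2[O:1][C@H:7](C)[C@H:8]1O2`. C7-O1 drops to a single bond and C6-C3 rises to a double bond. The group that varies sits directly on C7, an atom that gains a bond, and everything else stays the same.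

The forecaster reasoned that the methoxy group would push electron density into the furan ring. It expected the methyl carbonyl to be a sluggish partner. The forecaster thought that the trifluoromethyl group would pull the empty orbital of the carbonyl down sharply and make C7 more electrophilic. The forecaster concluded that the trifluoromethyl member would have the lower barrier. It also judged how wide the gap between the two barriers would be.

Energies are given in electronic energy at ωB97M-V/def2-TZVP//B3LYP-D3(BJ)/def2-SVP in the gas phase, unless something else is named, and a barrier is counted from the separated molecules. The blind forecast that the trifluoromethyl member would have the lower barrier holds: the barrier in electronic energy above the separated molecules at ωB97M-V/def2-TZVP//B3LYP-D3(BJ)/def2-SVP in the gas phase for the methyl member, 20.8 kcal/mol, is higher than that for the trifluoromethyl member, 8.5 kcal/mol. The blind forecast of 7.0 kcal/mol for the gap by which the trifluoromethyl member would lie below the other, both barriers taken in electronic energy above the separated molecules at ωB97M-V/def2-TZVP//B3LYP-D3(BJ)/def2-SVP in the gas phase, came out 5.3 kcal/mol too small. Set side by side, the barrier in electronic energy above the separated molecules at ωB97M-V/def2-TZVP//B3LYP-D3(BJ)/def2-SVP in the gas phase of the trifluoromethyl member lies 12.3 kcal/mol below that of the methyl member.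

Now the transition states, where the reacting atoms form a ring of six atoms, endo in both members. By bond order is meant the Wiberg bond order in the IAO basis, by charge the IAO charge, at B3LYP-D3(BJ)/def2-SVP. C8-C7 is the new bond at C7, the atom that carries the group. The optimised structures show C8-C7 at 1.86 Å and C9-O1 at 2.06 Å at the transition state of the methyl member, beside C8-C7 at 1.83 Å and C9-O1 at 2.12 Å at the transition state of the trifluoromethyl member. At the transition state of the methyl member, C8-C7 is further along than C9-O1, and at the transition state of the trifluoromethyl member, C8-C7 is further along than C9-O1. The two members are about the same in the C8-C7 distance, the charge on C8, the charge on C9 and the charge on O1, all at the transition state.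

The other new bond is C9-O1. C9-O1 at the transition state of the trifluoromethyl member, 2.12 Å, is longer than that bond at the transition state of the methyl member, 2.06 Å. Back at the atom that bears the group, the charge on C7 at the transition state of the trifluoromethyl member, 0.09 e, is more negative than that at the transition state of the methyl member, 0.15 e. As for the place of the saddle point on the path, the transition state is central in both members. Where the step ends, the reaction energy in electronic energy between the separate, relaxed molecules of the two sides at ωB97M-V/def2-TZVP//B3LYP-D3(BJ)/def2-SVP in the gas phase for the methyl member, -3.8 kcal/mol, is higher than that for the trifluoromethyl member, -12.2 kcal/mol.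

Does the C9-O1 distance at the transition state go along with the barrier here?

In this pair the lower barrier in electronic energy above the separated molecules at ωB97M-V/def2-TZVP//B3LYP-D3(BJ)/def2-SVP in the gas phase goes with the longer C9-O1 distance at the transition state.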